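Five reacting atoms form the ring at the saddle point of the reaction `CC/[CH:9]=[N+:3](/C)[O-:6].CC/[CH:7]=[CH:4]/C>>CC[C@@H:9]1[N:3](C)[O:6][C@@H:4](C)[C@@H:7]1CC`: C9, N3 and O6 from the one molecule, C7 and C4 from the other. As drawn, from left to right, this step is a 1,3-dipolar cycloaddition of a nitrone to an alkene.

On the left stand `CC/[CH:9]=[N+:3](/C)[O-:6]`, with an ethyl group on C9 and a methyl group on N3, and `CC/[CH:7]=[CH:4]/C`, with an ethyl group on C7 and a methyl group on C4. N3 bears a formal positive charge and O6 a formal negative charge. Reading the two sides against each other, two bonds form: C9-C7 and O6-C4. C9-N3 drops to a single bond, and C7-C4 drops to a single bond. The product `CC[C@@H:9]1[N:3](C)[O:6][C@@H:4](C)[C@@H:7]1CC` is a ring of five atoms as drawn, and it carries no formal charges. The saddle point is endo, with the methyl group on C4 as the reference group.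

The saddle point and the minima on both sides were optimised at B3LYP-D3(BJ)/def2-SVP, and every other level named below is a single point on those geometries. Five such levels stand beside it, taken name by name: B3LYP/6-31G(d) and B3LYP-D3(BJ)/def2-TZVP, then M06-2X/6-31G(d) and M06-2X/6-311+G(d,p), then ωB97M-V/def2-TZVP. How high is the barrier at each of them? How far apart do the numbers stand from level to level? And what becomes of the reaction energy?

Unless something else is named, barriers are counted from the separated molecules and given in electronic energy, in the gas phase, at B3LYP-D3(BJ)/def2-SVP. Taking the first of the five, in electronic energy in the gas phase, the change from B3LYP-D3(BJ)/def2-SVP to B3LYP/6-31G(d)//B3LYP-D3(BJ)/def2-SVP raises the barrier, counted from the separated molecules, by 9.7 kcal/mol. Next, in electronic energy in the gas phase, the change from B3LYP-D3(BJ)/def2-SVP to B3LYP-D3(BJ)/def2-TZVP//B3LYP-D3(BJ)/def2-SVP raises the barrier, counted from the separated molecules, by 5.8 kcal/mol. Turning to the second pair of names, in electronic energy in the gas phase, the change from B3LYP-D3(BJ)/def2-SVP to M06-2X/6-31G(d)//B3LYP-D3(BJ)/def2-SVP raises the barrier, counted from the separated molecules, by 1.5 kcal/mol. For the other member of that pair, in electronic energy in the gas phase, the change from B3LYP-D3(BJ)/def2-SVP to M06-2X/6-311+G(d,p)//B3LYP-D3(BJ)/def2-SVP raises the barrier, counted from the separated molecules, by 4.6 kcal/mol. Closing the sequence, in electronic energy in the gas phase, the change from B3LYP-D3(BJ)/def2-SVP to ωB97M-V/def2-TZVP//B3LYP-D3(BJ)/def2-SVP raises the barrier, counted from the separated molecules, by 5.8 kcal/mol.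

The barriers themselves come next, in the same sequence of levels. The reference value from which each shift is counted is a barrier of 13.2 kcal/mol above the separated molecules, in electronic energy at B3LYP-D3(BJ)/def2-SVP in the gas phase. The first single point yields a barrier of 22.9 kcal/mol above the separated molecules, in electronic energy at B3LYP/6-31G(d)//B3LYP-D3(BJ)/def2-SVP in the gas phase. The second comes to a barrier of 19.0 kcal/mol above the separated molecules, in electronic energy at B3LYP-D3(BJ)/def2-TZVP//B3LYP-D3(BJ)/def2-SVP in the gas phase. The third stands at a barrier of 14.7 kcal/mol above the separated molecules, in electronic energy at M06-2X/6-31G(d)//B3LYP-D3(BJ)/def2-SVP in the gas phase. The fourth brings a barrier of 17.8 kcal/mol above the separated molecules, in electronic energy at M06-2X/6-311+G(d,p)//B3LYP-D3(BJ)/def2-SVP in the gas phase. The fifth returns a barrier of 19.0 kcal/mol above the separated molecules, in electronic energy at ωB97M-V/def2-TZVP//B3LYP-D3(BJ)/def2-SVP in the gas phase.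

Now the reaction energies, again level by level in that sequence. The opening value is a reaction energy of -28.4 kcal/mol between the separate, relaxed molecules of the two sides, in electronic energy at B3LYP-D3(BJ)/def2-SVP in the gas phase. Next come a reaction energy of -20.5 kcal/mol between the separate, relaxed molecules of the two sides, in electronic energy at B3LYP/6-31G(d)//B3LYP-D3(BJ)/def2-SVP in the gas phase and a reaction energy of -20.7 kcal/mol between the separate, relaxed molecules of the two sides, in electronic energy at B3LYP-D3(BJ)/def2-TZVP//B3LYP-D3(BJ)/def2-SVP in the gas phase. The second pair of names brings a reaction energy of -38.3 kcal/mol between the separate, relaxed molecules of the two sides, in electronic energy at M06-2X/6-31G(d)//B3LYP-D3(BJ)/def2-SVP in the gas phase and a reaction energy of -32.6 kcal/mol between the separate, relaxed molecules of the two sides, in electronic energy at M06-2X/6-311+G(d,p)//B3LYP-D3(BJ)/def2-SVP in the gas phase. The sequence closes with a reaction energy of -32.1 kcal/mol between the separate, relaxed molecules of the two sides, in electronic energy at ωB97M-V/def2-TZVP//B3LYP-D3(BJ)/def2-SVP in the gas phase.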